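The starting material `CC(=O)OCC(C)(C)[c:5]1[n:4][s:7][c:9](=O)[o:8]1` is a five-membered ring. C5 is bonded to N4 and O8, and it carries a quaternary carbon with two methyl groups and a methylene group that bears an acetate ester. C9 is bonded to S7 and O8, and it carries an exocyclic carbonyl oxygen.

What happens to this ring? The step as drawn is `CC(=O)OCC(C)(C)[c:5]1[n:4][s:7][c:9](=O)[o:8]1>>CC(=O)OCC(C)(C)[C:5]#[N+:4][S-:7].O=[C:9]=[O:8]`. As drawn, from left to right, this step is a loss of carbon dioxide from a 1,3,4-oxathiazol-2-one to a nitrile sulfide. Two ring bonds break, C5-O8 and S7-C9. C5-N4 rises to a triple bond and C9-O8 rises to a double bond.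

What should it cost? The forecaster reasoned that the saturated alkyl group on C5 would offer little stabilization to the transition state or the product. It reasoned that this would nudge the barrier slightly upward. The forecaster expected carbon dioxide to supply a strong driving force. It expected the high-energy nitrile sulfide and the lost stabilization of the ring to offset that force. On electronic energy alone the step should be uphill.

How high is the saddle point? To put a number on it, the level is ωB97M-V/def2-TZVP//B3LYP-D3(BJ)/def2-SVP in the gas phase and the energies are given in electronic energy, unless something else is named; a barrier is counted from the reactant at its lowest located minimum. The calculation arrives at a 41.8 kcal/mol barrier in electronic energy above the reactant at its lowest located minimum at ωB97M-V/def2-TZVP//B3LYP-D3(BJ)/def2-SVP in the gas phase. The blind forecast of 37.0 kcal/mol for the barrier in electronic energy above the reactant at its lowest located minimum at ωB97M-V/def2-TZVP//B3LYP-D3(BJ)/def2-SVP in the gas phase lies 4.8 kcal/mol under the calculated value.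

What becomes of that number in other kinds of energy? The first stop is a 39.5 kcal/mol barrier in electronic energy with zero-point energy above the reactant at its lowest located minimum at ωB97M-V/def2-TZVP//B3LYP-D3(BJ)/def2-SVP in the gas phase. Next comes a 40.2 kcal/mol barrier in enthalpy above the reactant at its lowest located minimum at ωB97M-V/def2-TZVP//B3LYP-D3(BJ)/def2-SVP in the gas phase. Then comes a 37.9 kcal/mol barrier in free energy (harmonic, 1 atm) above the reactant at its lowest located minimum at ωB97M-V/def2-TZVP//B3LYP-D3(BJ)/def2-SVP in the gas phase. A further stop is a 38.5 kcal/mol barrier in free energy (low modes after Grimme, 1 atm) above the reactant at its lowest located minimum at ωB97M-V/def2-TZVP//B3LYP-D3(BJ)/def2-SVP in the gas phase. For molecules dissolved in a medium, the standard state of a free energy is the reference concentration at which each species is counted. With that reference, the saddle point stands at a 37.9 kcal/mol barrier in free energy (harmonic, 1 M) above the reactant at its lowest located minimum at ωB97M-V/def2-TZVP//B3LYP-D3(BJ)/def2-SVP in the gas phase. The final entry is a 38.5 kcal/mol barrier in free energy (low modes after Grimme, 1 M) above the reactant at its lowest located minimum at ωB97M-V/def2-TZVP//B3LYP-D3(BJ)/def2-SVP in the gas phase.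

What do other levels make of the same structures? Keeping the structures of the saddle point and of the minima on both sides as B3LYP-D3(BJ)/def2-SVP gave them, the barrier in electronic energy above the reactant at its lowest located minimum in the gas phase is 34.4 kcal/mol at B3LYP-D3(BJ)/def2-SVP, 41.3 kcal/mol at PBE0-D3(BJ)/def2-TZVP, 38.6 kcal/mol at ωB97X-D/6-311+G(d,p), 41.1 kcal/mol at ωB97X-D/def2-TZVP and 41.8 kcal/mol at ωB97M-V/def2-TZVP. Set against the level of the geometry, in electronic energy in the gas phase, the change from B3LYP-D3(BJ)/def2-SVP to PBE0-D3(BJ)/def2-TZVP//B3LYP-D3(BJ)/def2-SVP raises the barrier, counted from the reactant at its lowest located minimum, by 6.9 kcal/mol. In electronic energy in the gas phase, the change from B3LYP-D3(BJ)/def2-SVP to ωB97X-D/6-311+G(d,p)//B3LYP-D3(BJ)/def2-SVP raises the barrier, counted from the reactant at its lowest located minimum, by 4.2 kcal/mol. In electronic energy in the gas phase, the change from B3LYP-D3(BJ)/def2-SVP to ωB97X-D/def2-TZVP//B3LYP-D3(BJ)/def2-SVP raises the barrier, counted from the reactant at its lowest located minimum, by 6.7 kcal/mol.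

What does a surrounding continuum do? Going from the gas phase to a conductor-like polarizable continuum model of acetonitrile at B3LYP-D3(BJ)/def2-SVP, in electronic energy, lowers the barrier, counted from the reactant at its lowest located minimum, by 1.9 kcal/mol, and going from the gas phase to the SMD (solvation model based on density) continuum model of acetonitrile at B3LYP-D3(BJ)/def2-SVP, in electronic energy, lowers the barrier, counted from the reactant at its lowest located minimum, by 1.9 kcal/mol. Going from the gas phase to a conductor-like polarizable continuum model of toluene at B3LYP-D3(BJ)/def2-SVP, in electronic energy, moves the barrier, counted from the reactant at its lowest located minimum, by 0.9 kcal/mol, which counts as about the same, and going from the gas phase to the SMD (solvation model based on density) continuum model of toluene at B3LYP-D3(BJ)/def2-SVP, in electronic energy, moves the barrier, counted from the reactant at its lowest located minimum, by 0.8 kcal/mol, which counts as about the same.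

Where does the step lead? The path ends with a reaction energy in electronic energy between the minima at the two ends of the path at B3LYP-D3(BJ)/def2-SVP in the gas phase that comes to 8.9 kcal/mol. The same path gives a reaction energy in electronic energy between the minima at the two ends of the path at ωB97M-V/def2-TZVP//B3LYP-D3(BJ)/def2-SVP in the gas phase that comes to 17.4 kcal/mol. The final figure is a reaction energy in electronic energy between the separate, relaxed molecules of the two sides at ωB97M-V/def2-TZVP//B3LYP-D3(BJ)/def2-SVP in the gas phase that comes to 23.8 kcal/mol. The blind forecast of 10.0 kcal/mol for the reaction energy in electronic energy between the separate, relaxed molecules of the two sides at ωB97M-V/def2-TZVP//B3LYP-D3(BJ)/def2-SVP in the gas phase lies 13.8 kcal/mol under the calculated value.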